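In `C[C:6]1(C)[O:3][CH:5]=[C:8]1C=O>>C[C:6](C)=[C:8](C=O)[CH:5]=[O:3]`, O3-C6 is the one bond that has to break, and no pair of atoms that stands apart in the reactant has to be joined. The reactant is a four-membered ring of one oxygen and three carbons, with one double bond in it. O3 links C6 to C5, C8 links C5 back to C6, and C5-C8 is the double bond. Two methyl groups sit on C6, a hydrogen on C5, and a formyl group on C8. With the ring open, O3-C5 rises to a double bond, C8-C6 rises to a double bond, and C5-C8 drops to a single bond. The product is an open chain: O3 is now the terminal carbonyl oxygen at C5, and C8 carries two formyl groups. C6, with no oxygen left on it, is an alkene carbon.

We have computed 58 reactions of this reaction's class ourselves and counted them into a card (the numbers of one class's reactions, counted together); as drawn, each of them is a four-electron ring opening of a 2H-oxete; these reactions all start from 2H-oxete, 3-methyl-2H-oxete, or a 2,2-dimethyl-2H-oxete with a group at position 3. All energies here are electronic, at ωB97M-V/def2-TZVP//B3LYP-D3(BJ)/def2-SVP in the gas phase, and a barrier is measured from the minimum at the reactant end of the path. On the card the middle eight tenths of the barriers run from 25.6 kcal/mol to 30.1 kcal/mol, around a median of 27.9 kcal/mol. With each member left out in turn, the median of the others misses its barrier by 1.4 kcal/mol on the mean and comes within two kcal/mol for 76% of them. The other members' median gives this reaction 28.0 kcal/mol. The calculation on this reaction itself puts the barrier at 22.6 kcal/mol. Of the card's barriers eight in ten fill a range, and this one lies under its lower end. The estimate missed by 5.4 kcal/mol, too high; that is larger than the card's mean error of 1.4 kcal/mol. At the saddle point, the card has O3-C6 between 2.06 Å and 2.12 Å in eight of ten reactions and estimates 2.09 Å; calculated: 2.13 Å.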